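The methyl member: `CC[N:5]=[N+:2]=[N-:9].C/[CH:7]=[CH:8]/C>>CC[N:5]1[N:2]=[N:9][C@@H:8](C)[C@@H:7]1C`. The methylsulfonyl member: `CC[N:5]=[N+:2]=[N-:9].CS(=O)(=O)/[CH:8]=[CH:7]/C>>CC[N:5]1[N:2]=[N:9][C@H:8](S(C)(=O)=O)[C@H:7]1C`. The pair shown is made of two reactions of a single class: each time, from left to right as drawn, a 1,3-dipolar cycloaddition of an azide to an alkene.

Same in both: the azide, with an ethyl group on N5 and the chain N5, N2, N9, and an alkene with a methyl group on C7 and a double bond from C7 to C8. The left-hand side of each reaction is these two separate molecules. The right-hand side is one molecule built on a ring of five atoms, running N5, N2, N9, C8, C7. Two bonds on the right are absent on the left: N5-C7 and N9-C8 form in both members. N5-N2 drops to a single bond, and C7-C8 drops to a single bond. The formal charges drawn on N2 and N9 on the left are gone on the right.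

The one changed group sits on C8. In the methyl member, C8 carries a methyl group; in the methylsulfonyl member, it carries a methylsulfonyl group, joined through sulfur. On the left-hand side, that makes it a substituent on an alkene carbon. On the right-hand side, it is a substituent on the ring carbon bonded to N9 and C7. Either way, it stands directly on an atom whose bonds change.

The four reaction energies are electronic energies, computed at B3LYP-D3(BJ)/def2-SVP; which member has the lower, that is the more negative, reaction energy is said only for differences above 1.0 kcal/mol; the four numbers rest on the structures optimised in the gas phase; both reaction energies are defined alike: the difference between the separate, relaxed molecules of the two sides, with the left-hand side subtracted. Taken in the gas phase, the reaction energy is -29.0 kcal/mol in the methyl member's case and -33.2 kcal/mol in the methylsulfonyl member's: the methylsulfonyl member is lower in reaction energy by 4.2 kcal/mol. The methyl member's reaction energy in a conductor-like polarizable continuum model of acetonitrile amounts to -31.0 kcal/mol, the methylsulfonyl member's to -32.0 kcal/mol; the two differ by 1.0 kcal/mol: too close to call. On paper, the methylsulfonyl member's reaction forwards and the methyl member's backwards add up to an exchange, whose energy is the methylsulfonyl member's reaction energy less the methyl member's. On going from the gas phase to the conductor-like model of acetonitrile the reaction energy of the methyl member shifts by -2.0 kcal/mol, the one of the methylsulfonyl member by +1.2 kcal/mol; the difference reads -4.2 kcal/mol in the gas phase and -1.0 kcal/mol in the conductor-like model of acetonitrile and so changes by 3.2 kcal/mol. Within the class (837 counted pairs from 758 reactions), one reaction energy shifts by 1.0 kcal/mol and a pair's difference by 0.5 kcal/mol (median sizes); in eight pairs out of ten the difference changes by 1.3 kcal/mol at most; a lower member is named in the gas phase in 574 pairs; in the conductor-like model of acetonitrile that member stays lower in 505, gives way in 8, and the call is too close in 61; this pair is one of the pairs counted for the class. For one more pair from the class, carry the difference in the gas phase over unchanged; eight times out of ten the difference in the conductor-like model of acetonitrile lies within 1.3 kcal/mol of that; the ranking is kept in 505 of 574 ranked pairs; one reaction energy alone shifts by 1.0 kcal/mol in the median, at least double the 0.5 kcal/mol of a difference; the accuracy of the continuum model is not what these counts test. For this pair the rule is off by 3.2 kcal/mol, a miss outside the 1.3 kcal/mol that covers eight pairs in ten; the methylsulfonyl member lies lower in the gas phase, while in the conductor-like model of acetonitrile no lower member can be named.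

How often such an estimate holds was counted on some computed cases of the class; for further cases it may hold less often.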